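Start with what hangs on the atoms that react. The first molecule, `C=CC[N:6]=[N+:5]=[N-:8]`, is allyl azide. N6 is the nitrogen that carries the allyl group, bonded to that group's methylene carbon. N5 is the central nitrogen, with the formal plus charge, and N8 is the bare end nitrogen, with the formal minus charge. The allyl group has a carbon-carbon double bond of its own at its outer end, and that double bond stands unchanged in the product. The second molecule, `C[C:2]1=[CH:1]C1`, is a cyclopropene with one methyl group. Its ring double bond runs between C2 and C1. C2 carries the methyl group, C1 carries a single hydrogen, and the third ring atom, a methylene carbon, is bonded to each of them.

The reaction joins the two molecules at two places. N6-C2 forms between the nitrogen with the allyl group and the carbon with the methyl group, and N8-C1 forms between the end nitrogen and the carbon with the hydrogen. In the same step, N6-N5 drops to a single bond and C2-C1 drops to a single bond. At the transition state, the reacting atoms form a ring of five atoms.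

The product, `C=CC[N:6]1[N:5]=[N:8][C@H:1]2C[C@:2]21C`, has two rings that share the bond between C2 and C1. The five-membered ring holds N6, N5, N8, C1 and C2, with a double bond between N5 and N8. The three-membered ring holds C1, C2 and the methylene carbon. The allyl group ends up on N6, a ring nitrogen bonded to N5 and C2. The methyl group ends up on C2, right next to it, and the hydrogen stays on C1, which is bonded to N8.

This reaction's class has a card, which rests on 52 reactions of our own computing; each is, as drawn, a 1,3-dipolar cycloaddition of an azide to an alkene, and has a path that joins its two ends; all of them pair an azide with a cyclopropene. Energies are electronic energies at ωB97M-V/def2-TZVP//B3LYP-D3(BJ)/def2-SVP in the gas phase; a barrier counts from the separated molecules. The card's barriers have a median of 14.8 kcal/mol; eight of ten lie between 13.7 kcal/mol and 15.8 kcal/mol. The card's test on itself: each member is left out in turn and given the median of the others; the mean absolute error is 0.9 kcal/mol, and 90% of the estimates lie within two kcal/mol. Made without this reaction, the estimate is 14.7 kcal/mol. The calculation gives a barrier of 15.7 kcal/mol. Against the card's middle eight tenths this barrier lies at the span's upper edge. The estimate missed by 1.0 kcal/mol, too low; that is about as large as the card's mean error of 0.9 kcal/mol. At the saddle point, N6-C2 measures 2.21 Å to 2.31 Å in eight of ten of the card's reactions, 2.25 Å by the card's estimate and 2.26 Å in the calculation; N8-C1 measures 2.19 Å to 2.26 Å in eight of ten of the card's reactions, 2.23 Å by the card's estimate and 2.25 Å in the calculation. By how far its bonds have changed, this is an early transition state.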